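The methoxymethyl member: `COC[C:9](=[CH2:2])[CH2:1][O:5][C:7](SC)=[S:6]>>COC[C:9]([CH2:2][S:6][C:7](SC)=[O:5])=[CH2:1]`. The methoxy member: `CO[C:9](=[CH2:2])[CH2:1][O:5][C:7](SC)=[S:6]>>CO[C:9]([CH2:2][S:6][C:7](SC)=[O:5])=[CH2:1]`.

The two reactions shown share their class: either one, taken from left to right as drawn, is a [3,3] rearrangement of an O-allylic thiono compound to the S-allylic thiolo compound, drawn as one step.

The methoxymethyl member and the methoxy member share one chain of six reacting atoms, S6, C7, O5, C1, C9 and C2, and C7 carries a methylthio group in each. On the left-hand side of each reaction stands the thiono compound: O5 links C7 to the allylic carbon C1, S6 is the thione sulfur on C7, and C2 is a terminal methylene on C9. On the right-hand side stands the thiolo compound: S6 links C7 to the allylic carbon C2, O5 is the carbonyl oxygen on C7, and C1 is the terminal methylene on C9. The right-hand side has a new bond, S6-C2, and O5-C1 is lost. C7-O5 and C1-C9 each rise to a double bond; S6-C7 and C9-C2 each drop to a single bond. The one group that is changed stands on C9. The methoxymethyl member has a methoxymethyl group there, joined through its methylene carbon; the methoxy member has a methoxy group there, joined through its oxygen. On both sides of each reaction, this group sits directly on C9, an atom whose bonds change, and C9 is bonded to C1 and C2.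

Lower means more negative or less positive, and a lower member is named only where the two differ by more than 1.0 kcal/mol; reactants and products keep their gas-phase structures, and the solvent model is applied to these in a single-point calculation; what is compared throughout is the electronic reaction energy at B3LYP-D3(BJ)/def2-SVP; right-hand side less left-hand side, taken between the reactant and the product, each at its lowest located minimum: that is either member's reaction energy.

In the gas phase the methoxymethyl member shows a reaction energy of -12.9 kcal/mol, the methoxy member one of -18.0 kcal/mol; the two differ by 5.1 kcal/mol, with the methoxy member the lower.

For the reaction energy in a conductor-like polarizable continuum model of acetonitrile the calculation returns -12.5 kcal/mol for the methoxymethyl member and -16.6 kcal/mol for the methoxy member; the two differ by 4.1 kcal/mol, with the methoxy member the lower.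

Run the methoxy member's reaction forwards and the methoxymethyl member's backwards, on paper: the energy of that exchange is the methoxy member's reaction energy less the methoxymethyl member's.

The methoxymethyl member's reaction energy shifts by +0.4 kcal/mol between the gas phase and the conductor-like model of acetonitrile; the methoxy member's shifts by +1.4 kcal/mol; the difference was -5.1 kcal/mol and becomes -4.1 kcal/mol: a change of 1.0 kcal/mol.

In this class, where 143 pairs of 121 reactions are counted, 0.3 kcal/mol is the median size of a difference's change, 0.4 kcal/mol that of a reaction energy's shift; in eight pairs out of ten the change is 0.6 kcal/mol or less; for the 64 pairs that can be ranked in the gas phase, the ranking in the conductor-like model of acetonitrile is the same in 52, reversed in none and too close to call in 12; that count includes this pair.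

In the case of one more pair from this class, carry the difference in the gas phase over unchanged; eight times out of ten the difference in the conductor-like model of acetonitrile lies within 0.6 kcal/mol of that; the lower member stays the lower in 52 of 64 pairs that can be ranked; for a single reaction energy the median shift is 0.4 kcal/mol, above the difference's 0.3 kcal/mol yet under two times that; agreement between the two settings is counted; the accuracy of the continuum model is a separate matter.

Carried over unchanged, this pair's difference would be off by 1.0 kcal/mol, outside the 0.6 kcal/mol allowed; the ranking is the same both times: the methoxy member lies lower in the gas phase and in the conductor-like model of acetonitrile.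

How often such an estimate holds was counted on some computed cases of the class; for further cases it may hold less often.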